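The nitrone `C1CC1[N+:8](=[CH2:4])[O-:5]` carries a cyclopropyl group on N8, and its carbon C4 bears two hydrogens and no other substituent. O5 is bonded to N8 and holds the formal negative charge, while N8 holds the formal positive charge. The alkyne `C[C:7]#[C:2]c1ccc(F)cc1` has a methyl group on C7 and a para-fluorophenyl group on C2. The two ends of the triple bond thus differ, and the two ends of the nitrone, C4 and O5, are different atoms as well. Two orientations of addition can therefore be drawn.

Path 1 joins C4 to C7 and O5 to C2: `C1CC1[N+:8](=[CH2:4])[O-:5].C[C:7]#[C:2]c1ccc(F)cc1>>C[C:7]1=[C:2](c2ccc(F)cc2)[O:5][N:8](C2CC2)[CH2:4]1`. Path 2 joins C4 to C2 and O5 to C7: `C1CC1[N+:8](=[CH2:4])[O-:5].C[C:7]#[C:2]c1ccc(F)cc1>>C[C:7]1=[C:2](c2ccc(F)cc2)[CH2:4][N:8](C2CC2)[O:5]1`. Each path forms two new bonds, and C4-N8 drops to a single bond in either product. The product of each path is a five-membered ring made of O5, N8, C4, C7 and C2, with a double bond between the two alkyne carbons. On path 1 the para-fluorophenyl group ends up on C2, which is bonded to O5, and the methyl group on C7, which is bonded to C4. On path 2 the aryl-bearing C2 is bonded to C4, and the methyl-bearing C7 is bonded to O5.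

From these structures one would expect the aryl ring to polarize the triple bond. The forecaster reasoned that C2 would be the end best able to stabilize developing positive character. The forecaster mistook C4 for the most nucleophilic atom of the nitrone, which is in fact O5, and reasoned that C4 should pair with C7. That pairing would send O5 to C2. The forecaster argued that the aryl ring would sit more easily beside O5 than beside C4 and the cyclopropyl group on N8. Path 2 would then lack both advantages. The forecaster expected that path 1 would have the lower barrier.

Unless something else is named, an energy here is an electronic energy at ωB97M-V/def2-TZVP on geometries from B3LYP-D3(BJ)/def2-SVP in the gas phase and a barrier is counted from the separated molecules. The blind forecast that path 1 would have the lower barrier does not hold: the barrier in electronic energy above the separated molecules at ωB97M-V/def2-TZVP//B3LYP-D3(BJ)/def2-SVP in the gas phase on path 1, 15.2 kcal/mol, and that on path 2, 14.9 kcal/mol, are about the same. The barrier in electronic energy above the separated molecules at ωB97M-V/def2-TZVP//B3LYP-D3(BJ)/def2-SVP in the gas phase of path 2 and that of path 1 lie 0.3 kcal/mol apart, which counts as about the same. Path 2 and path 1 lie too close to name a winner.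

The transition states themselves come next. The charges are IAO charges and the bond orders are of Wiberg's kind, in the IAO basis, at B3LYP-D3(BJ)/def2-SVP. Both transition states hold a ring of five reacting atoms. The transition state is early in both paths. The two paths are about the same in the mean share of their change in bond order that the two forming bonds have made, the charge on C4 and the charge on O5, all at the transition state. The next question concerns the two forming bonds of each path as a pair: the synchronicity at the transition state of path 1, 0.77, is smaller than that at the transition state of path 2, 0.92.

The alkyne carbons can be compared in the same way. Path 1 has -0.07 e on C7 at the transition state of path 1 and -0.02 e on C2. Path 2 has -0.12 e on C2 at the transition state of path 2 and 0.04 e on C7.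

Beyond the transition states lie the two ring products, and the reaction energy in electronic energy between the separate, relaxed molecules of the two sides at ωB97M-V/def2-TZVP//B3LYP-D3(BJ)/def2-SVP in the gas phase on path 1, -49.1 kcal/mol, is higher than that on path 2, -50.8 kcal/mol. A second pair of barriers stands beside the first: the barrier in electronic energy above the separated molecules at B3LYP-D3(BJ)/def2-SVP in the gas phase on path 1, 9.9 kcal/mol, and that on path 2, 10.7 kcal/mol, are about the same.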